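The drawn structures show which groups sit on the reacting atoms: `FC(F)[CH2:8][OH:7].C/[N:4]=[CH:3]/C1CCC1>>FC(F)[CH:8]=[O:7].C[NH:4][CH2:3]C1CCC1`. As drawn, from left to right, this step is an uncatalysed transfer of two hydrogens from an alcohol to an imine.

What sits at the reacting atoms of the alcohol `[OH:7][CH2:8]C(F)F`? C8 carries O7, H8, a second hydrogen and a difluoromethyl group, whose two fluorines stand on the carbon next to C8. O7 carries H7.

What sits at the reacting atoms of the imine `C/[N:4]=[CH:3]/C1CCC1`? C3 and N4 share the double bond. N4 carries a methyl group, and C3 carries a cyclobutyl group and one hydrogen.

What stands on the product side? One molecule is the aldehyde `[O:7]=[CH:8]C(F)F`, with O7 as the carbonyl oxygen on C8. The other is the amine `C[NH:4][CH2:3]C1CCC1`, in which N4 carries the former H7 and the methyl group, and C3 is a methylene carbon between N4 and the cyclobutyl group.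

Which bonds are new and which are gone? H7 passes from O7 to N4: O7-H7 breaks and H7-N4 forms. H8 passes from C8 to C3: H8-C8 breaks and H8-C3 forms. C8-O7 rises to a double bond, and C3-N4 drops to a single bond.

The energies are electronic, in the gas phase; reaction energies are differences between the separate, relaxed molecules of the two sides; both levels are run on one set of geometries, from B3LYP-D3(BJ)/def2-SVP. This step's reaction energy reads 6.2 kcal/mol at M06-2X/def2-TZVP and 4.6 kcal/mol at ωB97M-V/def2-TZVP: the reaction energy shifts by -1.6 kcal/mol. Over 188 counted steps of this class, the shift has a median of -1.2 kcal/mol, eight of ten from -1.6 kcal/mol to -0.9 kcal/mol; this step, one of those counted, lies at the lower end of that span. On a further step of the class, take 1.2 kcal/mol off its reaction energy at M06-2X/def2-TZVP to estimate the one at ωB97M-V/def2-TZVP, with a margin of 0.4 kcal/mol, as far as that span reaches from the median; the margin tells how well the one level can stand in for the other in this class, not how accurate either is. On this step: 6.2 kcal/mol less 1.2 kcal/mol gives 5.0 kcal/mol; at ωB97M-V/def2-TZVP the calculation gives 4.6 kcal/mol, a gap of 0.4 kcal/mol, inside the margin; without the median shift the two values lie 1.6 kcal/mol apart.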